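`COC[C:3]1=[N:4][C@H:1](C)[CH2:2]1`

Let us take this slowly and begin with what hangs on the ring. On the board stands a four-membered ring of three carbons and one nitrogen. C3 carries a methoxymethyl group, whose oxygen stands two bonds from C3, and C3 has a double bond to N4. C1 sits next to N4, carries a methyl group and one hydrogen, and is drawn with a defined configuration. C2 is a methylene, bonded to both C1 and C3.

Here is the step as drawn: `COC[C:3]1=[N:4][C@H:1](C)[CH2:2]1>>COC[C:3](/[N:4]=[CH:1]/C)=[CH2:2]`. As drawn, from left to right, this step is a four-electron ring opening of a 1-azetine. Reading across the arrow, C2-C1 breaks, C2-C3 rises to a double bond, N4-C1 rises to a double bond, and C3-N4 drops to a single bond. On the right of the arrow the ring is gone. N4 stands in an open chain between C3 and C1, C2 is a terminal methylene on C3, and the methoxymethyl group stays on C3 while the methyl group stays on C1. That is four bonds to follow between one structure and the other.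

How many stages lie between the ring and the open chain? The path runs in one stage.

Two conventions come next, and then we walk along the path. The level is B3LYP-D3(BJ)/def2-SVP in the gas phase and the energies are given in electronic energy, unless something else is named; a barrier is counted from the minimum at the reactant end of the path. Bond orders are Wiberg bond orders in the IAO basis.

Our eye goes to C2-C1, the bond that breaks as drawn. At 26% of the stretch of the path in which the bonds change the electronic energy at B3LYP-D3(BJ)/def2-SVP in the gas phase is 29.3 kcal/mol above the minimum at the reactant end of the path, with C2-C1 at 2.01 Å (bond order 0.74). Where does the transition state lie? The transition state lies at 37% of the stretch of the path in which the bonds change. How high does it stand? The climb comes out as a 31.6 kcal/mol barrier in electronic energy above the minimum at the reactant end of the path at B3LYP-D3(BJ)/def2-SVP in the gas phase, with a 34.4 kcal/mol barrier in electronic energy above the minimum at the reactant end of the path at ωB97M-V/def2-TZVP//B3LYP-D3(BJ)/def2-SVP in the gas phase beside it. How far have the bond changes come there? Judged by how far the bond changes have come, the transition state is central. And where along the stretch does C2-C1 reach the midpoint of its change? C2-C1 is half changed at 40% of the stretch of the path in which the bonds change.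

Beyond the transition state we return to C2-C1. At 73% of the stretch of the path in which the bonds change the electronic energy at B3LYP-D3(BJ)/def2-SVP in the gas phase is 16.3 kcal/mol above the minimum at the reactant end of the path, with C2-C1 at 2.45 Å (bond order 0.17). At 73% of that stretch the path is not yet at its end: the energy there lies 23.5 kcal/mol above the minimum at the product end of the path. The calculation gives a -7.2 kcal/mol reaction energy in electronic energy between the minima at the two ends of the path at B3LYP-D3(BJ)/def2-SVP in the gas phase.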